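`COC[N+:8]([B-:3](Cl)(Cl)[CH2:5][CH:4]=[CH2:7])=[CH2:2]`

A: The ring to watch runs C2, N8, B3, C5, C4, C7 and back to C2, six atoms in all, and the bond that closes it is the one to be made. The step as drawn: `COC[N+:8]([B-:3](Cl)(Cl)[CH2:5][CH:4]=[CH2:7])=[CH2:2]>>COC[N:8]([B:3](Cl)Cl)[CH2:2][CH2:7][CH:4]=[CH2:5]`.

B: As drawn, from left to right, this step is a transfer of the allyl group from boron to the imine carbon within the adduct of an allylborane with an imine, over a ring of six, giving an aminoborane.

A: C7-C2 forms and C5-B3 breaks. C4-C5 rises to a double bond, while C7-C4 drops to a single bond, and N8-C2 does the same. N8 also bears a methoxymethyl group, and B3 bears two chlorine atoms. On the left N8 has a formal plus charge and B3 a formal minus charge; on the right both are neutral.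

B: Do the making and the breaking keep pace? How long are the two bonds at the saddle point, and how far has each come?

A: The bond orders are of Wiberg's kind, in the IAO basis and the charges are IAO charges, at B3LYP-D3(BJ)/def2-SVP. The optimised structure has C7-C2 at 2.04 Å and C5-B3 at 1.78 Å at the transition state. For progress, C7-C2 has covered 45% of the way to its product bond order, and C5-B3 has covered 25% of the way to its product bond order. Along the path C5-B3 lags behind C7-C2.

B: What is the shape of the ring there, and where does the saddle point lie between the two ends?

A: The ring is a chair. The saddle point is early, and the path runs in one stage.

B: What happens to the charge on the two carbons that are joining?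

A: C7 starts with -0.33 e on C7 at the reactant end of the path and then has -0.29 e on C7 at the transition state. Its partner starts with -0.05 e on C2 at the reactant end of the path and then has -0.09 e on C2 at the transition state.

B: And which motion carries the system over the saddle point?

A: The saddle point has a single imaginary frequency of 385i cm-1. In that motion, of the stretching of the two forming and breaking bonds in the imaginary mode, C7-C2 makes up 87%.

B: Now the energies. How high is the climb?

A: The level is ωB97M-V/def2-TZVP//B3LYP-D3(BJ)/def2-SVP in the gas phase, the energies are given in electronic energy and a barrier is counted from the minimum at the reactant end of the path, unless something else is named. The calculation gives a barrier that comes to 7.9 kcal/mol above the minimum at the reactant end of the path, in electronic energy at ωB97M-V/def2-TZVP//B3LYP-D3(BJ)/def2-SVP in the gas phase.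

B: Where does the step end?

A: It ends at the aminoborane, with a -22.8 kcal/mol reaction energy between the minima at the two ends of the path, in electronic energy at ωB97M-V/def2-TZVP//B3LYP-D3(BJ)/def2-SVP in the gas phase.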